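As a synthetic chemist I read a drawing like this for what has to move. Start at the reactant end of the path, with every bond still as drawn on the left: the alcohol `N#Cc1cccc(CO)c1` and the imine `C/C=N/C`. The full change, with labels on the reacting atoms, runs `N#Cc1cccc([CH2:3][OH:6])c1.C/[CH:1]=[N:4]/C>>N#Cc1cccc([CH:3]=[O:6])c1.C[CH2:1][NH:4]C`. The step drawn here, read from left to right, is an uncatalysed transfer of two hydrogens from an alcohol to an imine.

In the alcohol, C3 is the carbon that carries O6 and two hydrogens, one of them H3, and it hangs on a ring that also bears a cyano group; H6 is the hydrogen on O6. In the imine, C1 is double-bonded to N4, C1 carries one hydrogen and a methyl group, and N4 carries a second methyl group. Comparing the two sides of the drawing, H3 moves from C3 to C1 and H6 moves from O6 to N4. So two bonds form, H3-C1 and H6-N4, and two break, H3-C3 and O6-H6. In the drawing C3-O6 rises to a double bond and C1-N4 drops to a single bond. C3 goes from two hydrogens to one, C1 from one hydrogen to two, O6 loses its hydrogen and N4 gains one. The right-hand side is the aldehyde `N#Cc1cccc(C=O)c1` and the amine `CCNC`. The ring and the cyano group keep their drawn bonds on both sides.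

That much anyone can draw; how the energy runs along the way takes a calculation. What follows is electronic energy at B3LYP-D3(BJ)/def2-SVP in the gas phase wherever nothing else is named, with each barrier counted from the complex of the two partners. Charges are IAO charges and bond orders are Wiberg bond orders in the IAO basis.

On the climb, watch the four bonds to H3 and H6: at 26% of the stretch of the path in which the bonds change the electronic energy at B3LYP-D3(BJ)/def2-SVP in the gas phase is 24.8 kcal/mol above the complex of the two partners, with H3-C1 at 1.72 Å (bond order 0.12), H6-N4 at 1.38 Å (0.31), H3-C3 at 1.14 Å (0.80), O6-H6 at 1.09 Å (0.58).

Where does the transition state lie? The transition state lies at 42% of the stretch of the path in which the bonds change, and judged by how far the bond changes have come, the transition state is central. Along the path the bonds change in one stage.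

How high does the energy stand there? The calculation gives a 32.0 kcal/mol barrier in electronic energy above the complex of the two partners at B3LYP-D3(BJ)/def2-SVP in the gas phase. Beside it stands a 37.8 kcal/mol barrier in electronic energy above the complex of the two partners at ωB97M-V/def2-TZVP//B3LYP-D3(BJ)/def2-SVP in the gas phase.

Turn now to C1 and N4, the atoms that receive H3 and H6: at 74% of the stretch of the path in which the bonds change the electronic energy at B3LYP-D3(BJ)/def2-SVP in the gas phase is 15.5 kcal/mol above the complex of the two partners, with H3-C1 at 1.14 Å (bond order 0.80), H6-N4 at 1.02 Å (0.83), H3-C3 at 1.75 Å (0.11), O6-H6 at 1.69 Å (0.08). The point at 74% of that stretch is not the path's end: its energy stands 13.2 kcal/mol above the minimum at the product end of the path. The step comes with a reaction energy in electronic energy between the minima at the two ends of the path at B3LYP-D3(BJ)/def2-SVP in the gas phase that comes to 2.3 kcal/mol.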